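What exactly is drawn? The step to examine is `C1CC[C:6](/[CH:1]=[N:4]/C2CC2)=[C:8]([CH3:5])C1>>C1CC/[C:6](=[CH:1]/[NH:4]C2CC2)[C:8](=[CH2:5])C1`. N4 bears a cyclopropyl group and is joined to C1 by a double bond. C1 bears one hydrogen and stands next to C6. C6 is joined by a double bond to C8, and C8 carries the methyl carbon C5. The carbocycle of the reactant is a six-membered ring. C6 and C8 both belong to it.

What has to change between the two sides? H5-C5 breaks and H5-N4 forms. C5-C8 rises to a double bond and C6-C1 rises to a double bond, while C8-C6 drops to a single bond and C1-N4 drops to a single bond. As drawn, from left to right, this step is a [1,5] sigmatropic shift of hydrogen from a methyl group, cis to the imine carbon and facing the lone pair of nitrogen, to the nitrogen of a 1-azadiene, giving a dienamine.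

What should this cost? The forecaster reasoned that the hydrogen would pass through a partially bonded geometry with the pi system disrupted. It expected nitrogen to lower the cost somewhat, with the lone pair and the polar imine making a better hydrogen acceptor than carbon. The forecaster reasoned that the ring would ease the geometric penalty by holding C8, C6 and C1 roughly coplanar. A barrier somewhat below that of an all-carbon framework was expected.

And what should the balance be? The forecaster argued that trading the imine for the enamine would be uphill. It expected conjugation of the nitrogen lone pair with the diene to count for the product. The new terminal methylene should count against it, as a less substituted alkene than the ring double bond it would replace. The product was expected to lie above the reactant.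

What has to be fixed before any number means anything? The level is ωB97M-V/def2-TZVP//B3LYP-D3(BJ)/def2-SVP in the gas phase, the energies are given in electronic energy and a barrier is counted from the reactant at its lowest located minimum, unless something else is named. The calculation finds a barrier of 37.5 kcal/mol above the reactant at its lowest located minimum, in electronic energy at ωB97M-V/def2-TZVP//B3LYP-D3(BJ)/def2-SVP in the gas phase. The blind forecast of 32.0 kcal/mol for the barrier in electronic energy above the reactant at its lowest located minimum at ωB97M-V/def2-TZVP//B3LYP-D3(BJ)/def2-SVP in the gas phase proved 5.5 kcal/mol too low.

Is a bare electronic barrier the quantity to quote? Zero-point energy brings a barrier of 34.7 kcal/mol above the reactant at its lowest located minimum, in electronic energy with zero-point energy at ωB97M-V/def2-TZVP//B3LYP-D3(BJ)/def2-SVP in the gas phase. Enthalpy yields a barrier of 34.2 kcal/mol above the reactant at its lowest located minimum, in enthalpy at ωB97M-V/def2-TZVP//B3LYP-D3(BJ)/def2-SVP in the gas phase. What of free energy? The harmonic treatment yields a barrier of 35.1 kcal/mol above the reactant at its lowest located minimum, in free energy (harmonic, 1 atm) at ωB97M-V/def2-TZVP//B3LYP-D3(BJ)/def2-SVP in the gas phase. Does the handling of soft vibrations matter? The treatment of low modes after Grimme gives each vibration an entropy between that of a harmonic oscillator and that of a free rotor, closer to the rotor the softer the vibration, while zero-point energy and enthalpy stay harmonic. That treatment has a barrier of 35.3 kcal/mol above the reactant at its lowest located minimum, in free energy (low modes after Grimme, 1 atm) at ωB97M-V/def2-TZVP//B3LYP-D3(BJ)/def2-SVP in the gas phase. The standard state is the remaining switch: the harmonic treatment has a barrier of 35.1 kcal/mol above the reactant at its lowest located minimum, in free energy (harmonic, 1 M) at ωB97M-V/def2-TZVP//B3LYP-D3(BJ)/def2-SVP in the gas phase, and the treatment of low modes has a barrier of 35.3 kcal/mol above the reactant at its lowest located minimum, in free energy (low modes after Grimme, 1 M) at ωB97M-V/def2-TZVP//B3LYP-D3(BJ)/def2-SVP in the gas phase.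

Does the choice of functional and basis set change the answer? Keeping the structures of the saddle point and of the minima on both sides as B3LYP-D3(BJ)/def2-SVP gave them, the barrier in electronic energy above the reactant at its lowest located minimum in the gas phase is 33.6 kcal/mol at B3LYP-D3(BJ)/def2-SVP, 37.1 kcal/mol at M06-2X/6-311+G(d,p), 39.2 kcal/mol at M06-2X/6-31G(d), 33.6 kcal/mol at PBE0-D3(BJ)/def2-TZVP and 37.5 kcal/mol at ωB97M-V/def2-TZVP. How far does each stand from the level that made the geometries? From B3LYP-D3(BJ)/def2-SVP to M06-2X/6-311+G(d,p)//B3LYP-D3(BJ)/def2-SVP the barrier, counted from the reactant at its lowest located minimum, rises by 3.5 kcal/mol; both barriers are in electronic energy in the gas phase. Next, from B3LYP-D3(BJ)/def2-SVP to M06-2X/6-31G(d)//B3LYP-D3(BJ)/def2-SVP the barrier, counted from the reactant at its lowest located minimum, rises by 5.6 kcal/mol; both barriers are in electronic energy in the gas phase. Finally, from B3LYP-D3(BJ)/def2-SVP to PBE0-D3(BJ)/def2-TZVP//B3LYP-D3(BJ)/def2-SVP the barrier, counted from the reactant at its lowest located minimum, moves by 0.0 kcal/mol: the two values count as about the same; both barriers are in electronic energy in the gas phase.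

Where does the step lead? The calculation has a reaction energy of 3.6 kcal/mol between the minima at the two ends of the path, in electronic energy at ωB97M-V/def2-TZVP//B3LYP-D3(BJ)/def2-SVP in the gas phase. The geometries' own level gives a reaction energy of 4.6 kcal/mol between the minima at the two ends of the path, in electronic energy at B3LYP-D3(BJ)/def2-SVP in the gas phase. Another count brings a reaction energy of 7.0 kcal/mol between the reactant and the product, each at its lowest located minimum, in electronic energy at ωB97M-V/def2-TZVP//B3LYP-D3(BJ)/def2-SVP in the gas phase. The blind forecast of 4.0 kcal/mol for the reaction energy in electronic energy between the reactant and the product, each at its lowest located minimum at ωB97M-V/def2-TZVP//B3LYP-D3(BJ)/def2-SVP in the gas phase proved 3.0 kcal/mol too low.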